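`CC(=O)N(C)[C:5]1=[CH:3][C:4](=O)[CH2:6]1`

Notes on a substituted four-membered ring. C5 carries a nitrogen, and that nitrogen also bears a methyl group and an acetyl group. C3, next to C5, has one hydrogen, C4 is a carbonyl carbon, and C6 is a methylene, with the four carbons joined in one ring: C5 to C3, C3 to C4, C4 to C6, C6 back to C5. The ring double bond lies between C5 and C3, so the nitrogen stands on a doubly bonded ring carbon, and C6 links that same carbon to the carbonyl carbon.

The step as drawn: `CC(=O)N(C)[C:5]1=[CH:3][C:4](=O)[CH2:6]1>>CC(=O)N(C)[C:5]([CH:3]=[C:4]=O)=[CH2:6]`.

The step drawn here, read from left to right, is an electrocyclic ring opening of a cyclobutenone to a vinylketene.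

Comparing the two sides atom by atom, C4-C6 breaks, so the ring is gone. C3-C5 drops to a single bond. C5-C6 rises to a double bond. C4-C3 rises to a double bond, and C4 keeps its oxygen. On the right, C6 is a methylene end, and the nitrogen with its methyl and acetyl groups stays on C5.

What I want from the calculation: how high is the saddle point for breaking C4-C6, where does the product lie relative to the reactant, and how much do both numbers depend on the level? The saddle point and the minima on both sides were optimised at B3LYP-D3(BJ)/def2-SVP, and every other level here is a single point on those geometries.

The level is B3LYP-D3(BJ)/def2-SVP in the gas phase and the energies are given in electronic energy, unless something else is named; a barrier is counted from the reactant at its lowest located minimum. On that footing the calculation finds a barrier in electronic energy above the reactant at its lowest located minimum at B3LYP-D3(BJ)/def2-SVP in the gas phase that comes to 25.4 kcal/mol. The product end of the step comes with a 3.9 kcal/mol reaction energy in electronic energy between the reactant and the product, each at its lowest located minimum at B3LYP-D3(BJ)/def2-SVP in the gas phase.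

Now the single points, one level at a time, with the same two questions for each. What does M06-2X/def2-TZVP make of the saddle point? Here the step has a barrier in electronic energy above the reactant at its lowest located minimum at M06-2X/def2-TZVP//B3LYP-D3(BJ)/def2-SVP in the gas phase that comes to 28.1 kcal/mol. Going from B3LYP-D3(BJ)/def2-SVP to M06-2X/def2-TZVP//B3LYP-D3(BJ)/def2-SVP, in electronic energy in the gas phase, raises the barrier, counted from the reactant at its lowest located minimum, by 2.7 kcal/mol. For the product end, this single point brings a 4.5 kcal/mol reaction energy in electronic energy between the reactant and the product, each at its lowest located minimum at M06-2X/def2-TZVP//B3LYP-D3(BJ)/def2-SVP in the gas phase.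

Two levels remain, and their names begin alike, so I take them one after the other. What about ωB97M-V/def2-TZVP? This single point brings a barrier in electronic energy above the reactant at its lowest located minimum at ωB97M-V/def2-TZVP//B3LYP-D3(BJ)/def2-SVP in the gas phase that comes to 28.1 kcal/mol. Going from B3LYP-D3(BJ)/def2-SVP to ωB97M-V/def2-TZVP//B3LYP-D3(BJ)/def2-SVP, in electronic energy in the gas phase, raises the barrier, counted from the reactant at its lowest located minimum, by 2.7 kcal/mol. The product end comes with a 5.3 kcal/mol reaction energy in electronic energy between the reactant and the product, each at its lowest located minimum at ωB97M-V/def2-TZVP//B3LYP-D3(BJ)/def2-SVP in the gas phase.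

Last, the saddle point carries a barrier in electronic energy above the reactant at its lowest located minimum at ωB97X-D/def2-TZVP//B3LYP-D3(BJ)/def2-SVP in the gas phase that comes to 29.2 kcal/mol. For the product end there is a 6.4 kcal/mol reaction energy in electronic energy between the reactant and the product, each at its lowest located minimum at ωB97X-D/def2-TZVP//B3LYP-D3(BJ)/def2-SVP in the gas phase. Going from B3LYP-D3(BJ)/def2-SVP to ωB97X-D/def2-TZVP//B3LYP-D3(BJ)/def2-SVP, in electronic energy in the gas phase, raises the barrier, counted from the reactant at its lowest located minimum, by 3.8 kcal/mol.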